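The bonds to be made in `Cl[C:2]#[N+:4][O-:7].COC(=O)c1cccc(/[CH:6]=[N:5]/C)c1>>COC(=O)c1cccc([C@H:6]2[O:7][N:4]=[C:2](Cl)[N:5]2C)c1` are C2-N5 and O7-C6, and each of them joins one molecule to the other. As drawn, from left to right, this step is a 1,3-dipolar cycloaddition of a nitrile oxide to an imine. The nitrile oxide `[O-:7][N+:4]#[C:2]Cl` is a short chain: chlorine stands on C2, C2 is triple-bonded to N4, and N4 is bonded to O7. N4 carries the formal positive charge and O7 the formal negative charge. The imine `C/[N:5]=[CH:6]/c1cccc(C(=O)OC)c1` has its double bond between N5 and C6, with the methyl group on N5 and the aryl group on C6 drawn trans across it. C6 bears one hydrogen as well as that aryl group, a benzene ring with a methyl ester group meta to C6. Two bonds form: N5 attaches to C2, and O7 attaches to C6. C2-N4 goes from a triple bond to a double bond, and N5-C6 drops to a single bond. The product contains a new five-membered ring made up of C6, O7, N4, C2 and N5, and its drawing has no formal charges. In that ring C2 bears chlorine, N5 bears the methyl group, and C6 bears hydrogen and the aryl group; C6 is a stereocentre, drawn with one configuration. On geometries from B3LYP-D3(BJ)/def2-SVP throughout: electronic energies in the gas phase, with barriers from the separated molecules. From M06-2X/def2-TZVP to ωB97M-V/def2-TZVP this step's barrier goes from 9.5 kcal/mol to 6.7 kcal/mol: by -2.8 kcal/mol. The median move among 76 steps of its class computed alike is -2.6 kcal/mol; between -3.3 kcal/mol and -1.7 kcal/mol fall eight of ten moves: this step lies inside that span. What to allow for on a next step of this class computed alike: 0.9 kcal/mol around the barrier at M06-2X/def2-TZVP with the class's median added, as in eight of ten or more of these steps. This step's own barriers, 9.5 kcal/mol at M06-2X/def2-TZVP and 6.7 kcal/mol at ωB97M-V/def2-TZVP, differ by 2.8 kcal/mol; with the median added the sum reads 6.9 kcal/mol and misses by 0.2 kcal/mol: within the allowance. This step is one of the 76 steps counted.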